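`C[C:5]#[N+:6][CH2-:9].CCC(=O)[C:1](C)=[CH2:8]>>CCC(=O)[C@@:1]1(C)[C:5](C)=[N:6][CH2:9][CH2:8]1`

`C[C:5]#[N+:6][CH2-:9].C[C:1](CC#N)=[CH2:8]>>C[C:5]1=[N:6][CH2:9][CH2:8][C@@:1]1(C)CC#N`

Taken from left to right as drawn, each of the two reactions is a 1,3-dipolar cycloaddition of a nitrile ylide to an alkene.

On the left-hand side of both reactions stands the same nitrile ylide, in which N6 links the methylene end C9 to C5, and C5 bears a methyl group. The other left-hand molecule in each case is an alkene with the double bond C1-C8, in which C8 is a terminal methylene carbon and C1 carries a methyl group and one other group. The right-hand side of each reaction holds one molecule, with a five-membered ring of C1, C5, N6, C9 and C8. C5-C1 and C9-C8 are the two new bonds of that ring, in both reactions. C1-C8 drops to a single bond. The carbon-nitrogen triple bond between C5 and N6 appears as a double bond on the right-hand side, and the formal charges on N6 and C9 are gone. The group that changes from one member to the other is the remaining group on C1. In the propanoyl member it is a propanoyl group, attached through its carbonyl carbon; in the cyanomethyl member it is a cyanomethyl group, attached through its methylene carbon. On both sides of each reaction it sits directly on C1, an atom whose bonds change.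

A reaction energy is, for both members, the difference between the separate, relaxed molecules of the two sides, left-hand side subtracted from right-hand side; the four numbers rest on the structures optimised at B3LYP-D3(BJ)/def2-SVP; two reaction energies within 1.0 kcal/mol of each other are too close to call; otherwise the more negative one is named as the lower; gas phase and electronic energy are common to the four reaction energies.

The reaction energies at B3LYP/def2-SVP are -59.4 kcal/mol (the propanoyl member) and -61.9 kcal/mol (the cyanomethyl member); the difference comes to 2.5 kcal/mol, and the lower value belongs to the cyanomethyl member.

For the reaction energy at B3LYP-D3(BJ)/def2-SVP the calculation returns -68.7 kcal/mol for the propanoyl member and -70.4 kcal/mol for the cyanomethyl member; the cyanomethyl member's reaction energy is the lower of the two, by 1.7 kcal/mol.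

Run the cyanomethyl member's reaction forwards and the propanoyl member's backwards, on paper: the energy of that exchange is the cyanomethyl member's reaction energy less the propanoyl member's.

Between B3LYP/def2-SVP and B3LYP-D3(BJ)/def2-SVP the shifts in reaction energy are -9.3 kcal/mol for the propanoyl member, -8.5 kcal/mol for the cyanomethyl member; the difference between the two changes by 0.8 kcal/mol, from -2.5 kcal/mol to -1.7 kcal/mol.

For 328 counted pairs from 315 reactions of the class, a pair's difference changes by a median of 0.7 kcal/mol, against 7.4 kcal/mol for a reaction energy alone, both as sizes; in eight pairs out of ten the change is 1.3 kcal/mol or less; for the 192 pairs that can be ranked at B3LYP/def2-SVP, the ranking at B3LYP-D3(BJ)/def2-SVP is the same in 170, reversed in 2 and too close to call in 20; the pairs counted for the class include this pair.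

For a pair of the class that was not counted, estimate the difference at B3LYP-D3(BJ)/def2-SVP by the one at B3LYP/def2-SVP; eight times out of ten the two lie within 1.3 kcal/mol; the lower member stays the lower in 170 of 192 pairs that can be ranked; single reaction energies are shifted at least twice as much, 7.4 kcal/mol against 0.7 kcal/mol in the median; the counts compare one setting with the other and give no verdict on either level.

This pair's own difference changes by 0.8 kcal/mol between the two settings, within the rule's 1.3 kcal/mol; at B3LYP/def2-SVP as at B3LYP-D3(BJ)/def2-SVP, the lower reaction energy belongs to the cyanomethyl member.

How often such an estimate holds was counted on some computed cases of the class; for further cases it may hold less often.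

With the geometries unchanged, a better level, ωB97M-V/def2-TZVP, gives reaction energies of -75.8 kcal/mol for the propanoyl member and -77.3 kcal/mol for the cyanomethyl member.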